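`N1(CCC(CC1)c1[n:6][c:1]([c:5]2c(c1)n(-c1c(Cl)cccc1Cl)c(c[cH:9]2)=O)-[c:4]1[cH:2]cc(c[c:3]1[F:7])F)C(C)(C)C`

You are looking at a pyridine ring fused to a pyridone ring. A dichlorophenyl ring sits on the pyridone nitrogen, and a piperidine ring, with a tert-butyl group on its own nitrogen, sits on the pyridine carbon bonded to N6. A difluorophenyl ring hangs from C1 of the pyridine through the single bond C1-C4. Here is the drawing: `N1(CCC(CC1)c1[n:6][c:1]([c:5]2c(c1)n(-c1c(Cl)cccc1Cl)c(c[cH:9]2)=O)-[c:4]1[cH:2]cc(c[c:3]1[F:7])F)C(C)(C)C`

What turns here? No bond forms or breaks: this is a rotation around the bond that joins two aromatic rings, by way of the flat form. Look now at the atoms flanking that bond. Next to the axis, C3 bears a fluorine, C2 bears a hydrogen, C5 belongs to a fused ring and N6 is bare. In the flat form C5 lines up with C2, and N6 with C3. A neural network potential named OrbMol v2 provided the energies and coordinates.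

The forecaster saw only the drawing and the motion, and read C1 as a hindered position beside a ring junction, much like a phenyl on the alpha position of an isoquinoline. In the flat form, the forecaster reasoned, H2 pointed straight at H9, and that clash between the hydrogens was the main cost, forcing the bond angles at C1, C5 and C4 to splay. On the other edge F7 faced the bare N6, where the forecaster saw little true contact but felt that the lone pairs of fluorine and nitrogen repelled each other and added a further charge. This route, the forecaster judged, still spared the worse meeting of fluorine with H9, and lost conjugation cost little, though that last premise is mistaken: conjugation between the rings is gained, not lost, in the flat form. The forecaster began from the barrier of a phenyl on such a position beside a bare nitrogen, then added a share for the repulsion between fluorine and nitrogen. The distant piperidine and dichlorophenyl groups were set aside as playing no real part, and the start was pictured as clearly twisted, with H9 pushing the rings out of line.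

Now turn to the calculation and test that story step by step. The potential imitates ωB97M-V with def2-TZVPD. How far do the rings turn from each other? The angle between the two ring planes is about 60° at the outset, 11° at the top and about 65° at the finish. On the twist at the start the forecaster offered 53°, which is about 7° too narrow.

What happens on the crowded edges? Where C5 passes C2, H9···H2 closes to 1.65 Å at the top, and on the edge where N6 faces C3, the closest contact at the top is N6···F7 at 2.52 Å. How does the axis respond? C1-C4 moves from 1.49 Å at the outset to 1.51 Å at the top and to 1.49 Å at the finish, and the angle N6-C1-C4 goes from 116° through 113° at the top to 116°. And the dihedral? The dihedral angle C5-C1-C4-C3 measures 167° at the top.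

How high is the barrier? Barriers start from the starting form, as gas-phase electronic energy, unless said otherwise. The passage demands a climb of 14.1 kcal/mol in electronic energy to the saddle point, and its companion figure is 14.7 kcal/mol as the free energy of activation at 298 K (Grimme's treatment of low modes). The path started from a single initial conformer. On the barrier in electronic energy the forecaster said 9.0 kcal/mol, which is 5.1 kcal/mol too low.

And how do the ends compare? End minus start is 0.1 kcal/mol in electronic energy, too little to call one the lower, and in free energy at 298 K, end minus start is -0.3 kcal/mol. Only this passage was computed, not the one that brings C5 past C3.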